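I start with the drawing: `Fc1ccc(/[CH:2]=[CH:1]/[CH:5]=[CH2:7])cc1.C[C:3]#[C:9]C#N>>C[C:3]1=[C:9](C#N)[C@H:2](c2ccc(F)cc2)[CH:1]=[CH:5][CH2:7]1`. C2 carries the fluorophenyl group. C7 is a methylene end. C1 and C5 link C2 to C7 and carry one hydrogen each. On the other partner, C3 carries a methyl group and C9 carries the cyano group.

Now the bonds. C7-C3 forms. C2-C9 forms. The product has a ring of six carbons. C1-C2 drops to a single bond, C7-C5 drops to a single bond, and C5-C1 rises to a double bond. C3-C9 is drawn triple on the left and double on the right. As drawn, from left to right, this step is a Diels-Alder reaction with an alkyne as the dienophile.

I fix the structures next. The saddle point and the minima on both sides were optimised at B3LYP-D3(BJ)/def2-SVP, in the gas phase. At the saddle point the reacting atoms form a ring of six atoms. Every other level I take is a single point on those geometries.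

What I want to know is plain. How high is the barrier at the level of the geometry? What does each other level give for this one saddle point? How many kcal/mol lie between the levels?

Here the level is B3LYP-D3(BJ)/def2-SVP in the gas phase, energies are told in electronic energy and a barrier is measured from the separated molecules, save where something else is named. I begin there, and the calculation gives a barrier of 14.9 kcal/mol at B3LYP-D3(BJ)/def2-SVP in the gas phase, in electronic energy, above the separated molecules. I change the basis set next and get a barrier of 13.9 kcal/mol at B3LYP-D3(BJ)/6-31G(d)//B3LYP-D3(BJ)/def2-SVP in the gas phase, in electronic energy, above the separated molecules. A second functional, on the basis set of the geometry's level, comes out with a barrier of 13.9 kcal/mol at PBE0-D3(BJ)/def2-SVP//B3LYP-D3(BJ)/def2-SVP in the gas phase, in electronic energy, above the separated molecules. A third functional, on that basis set again, brings a barrier of 20.0 kcal/mol at ωB97X-D/def2-SVP//B3LYP-D3(BJ)/def2-SVP in the gas phase, in electronic energy, above the separated molecules. I keep the third functional, change the basis set once more, and have a barrier of 22.7 kcal/mol at ωB97X-D/def2-TZVP//B3LYP-D3(BJ)/def2-SVP in the gas phase, in electronic energy, above the separated molecules.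

Now the reaction energies, in the same order. I begin with a reaction energy of -57.5 kcal/mol at B3LYP-D3(BJ)/def2-SVP in the gas phase, in electronic energy, between the separate, relaxed molecules of the two sides. The change of basis set brings a reaction energy of -58.3 kcal/mol at B3LYP-D3(BJ)/6-31G(d)//B3LYP-D3(BJ)/def2-SVP in the gas phase, in electronic energy, between the separate, relaxed molecules of the two sides. The second functional comes to a reaction energy of -67.7 kcal/mol at PBE0-D3(BJ)/def2-SVP//B3LYP-D3(BJ)/def2-SVP in the gas phase, in electronic energy, between the separate, relaxed molecules of the two sides. The third functional comes to a reaction energy of -65.9 kcal/mol at ωB97X-D/def2-SVP//B3LYP-D3(BJ)/def2-SVP in the gas phase, in electronic energy, between the separate, relaxed molecules of the two sides. Its other basis set gives a reaction energy of -59.5 kcal/mol at ωB97X-D/def2-TZVP//B3LYP-D3(BJ)/def2-SVP in the gas phase, in electronic energy, between the separate, relaxed molecules of the two sides.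

I turn to the shifts against the level of the geometry, for the third functional on each basis set. In electronic energy in the gas phase, the change from B3LYP-D3(BJ)/def2-SVP to ωB97X-D/def2-SVP//B3LYP-D3(BJ)/def2-SVP raises the barrier, counted from the separated molecules, by 5.1 kcal/mol. In electronic energy in the gas phase, the change from B3LYP-D3(BJ)/def2-SVP to ωB97X-D/def2-TZVP//B3LYP-D3(BJ)/def2-SVP raises the barrier, counted from the separated molecules, by 7.8 kcal/mol.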